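Let us walk through this one from the reactant end, where every bond is still as drawn. You have `C[O:3][CH:9](O)[CH:7](O)[C:1]#N`. Look at what is joined to what. C9 carries a hydroxyl group and the methoxy oxygen O3. Its neighbour C7 carries a second hydroxyl group and the cyano carbon C1. The products are `O/[CH:7]=[CH:9]\O` and `C[O:3][C:1]#N`, so the methoxy group and the cyano group leave joined to each other, and the two carbons that held them stay behind as an alkene with a hydroxyl group at each end.

Which bonds does that take? O3-C1 forms. C7-C1 breaks. C9-O3 breaks. C9-C7 rises to a double bond. Count the atoms involved: O3, C9, C7 and C1 make a ring of four atoms at the transition state.

That leaves you with questions the drawing cannot answer. Where on the path does the transition state lie? How high is it? Do the two breaking bonds go at once, or one after the other? And is there any stop on the way?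

Two conventions come next, and then we move. On bonding, by bond order is meant the Wiberg bond order in the IAO basis. On energies, unless something else is named, an energy here is an electronic energy at B3LYP-D3(BJ)/def2-SVP in the gas phase, and a barrier is counted from the minimum at the reactant end of the path.

Now step onto the path and keep your eye on three things: the distance from O3 to the cyano carbon, and the two bonds that must break. The calculation gives a point on the climb where you can check all three: at 25% of the stretch of the path in which the bonds change the electronic energy at B3LYP-D3(BJ)/def2-SVP in the gas phase is 41.4 kcal/mol above the minimum at the reactant end of the path, with O3-C1 at 1.83 Å (bond order 0.29), C7-C1 at 1.49 Å (0.97), C9-O3 at 1.70 Å (0.68).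

Read that point bond by bond and note for yourself which of the three numbers stands where. Then ask where the top is. According to the calculation, the transition state lies at 46% of the stretch of the path in which the bonds change. How does that place rank? Judged by how far the bond changes have come, the transition state is central.

How high is the top? For the path itself the calculation gives a 53.0 kcal/mol barrier in electronic energy above the minimum at the reactant end of the path at B3LYP-D3(BJ)/def2-SVP in the gas phase. Taking the same geometries to the second level gives a 59.2 kcal/mol barrier in electronic energy above the minimum at the reactant end of the path at ωB97M-V/def2-TZVP//B3LYP-D3(BJ)/def2-SVP in the gas phase.

Now cross the top and look at the same three bonds again on the product side. What you want to check here is how things stand between C7 and the cyano carbon, and what is left between C9 and the methoxy oxygen. The calculation has a point for you there: at 76% of the stretch of the path in which the bonds change the electronic energy at B3LYP-D3(BJ)/def2-SVP in the gas phase is 44.4 kcal/mol above the minimum at the reactant end of the path, with O3-C1 at 1.35 Å (bond order 1.02), C7-C1 at 1.85 Å (0.46), C9-O3 at 2.42 Å (0.04).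

Set the two carbon ends side by side in that point and read the bond orders yourself.

Is there a stop anywhere between the ends? The calculation finds that the path runs in one stage.

That leaves the question of sequence among the bonds. For the new bond to oxygen and the carbon-carbon bond that must go, along the path O3-C1 changes before C7-C1. And for the two bonds that break, along the path C9-O3 changes before C7-C1.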